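`[H]/N=[CH:3]\[C:7](=C)/[C:5](N)=[N:4]/N`

In the reaction as drawn, C3 is the carbon of an imine group, C7 bears a methylene group, C5 bears an amino group and N4 bears a second amino group: `[H]/N=[CH:3]\[C:7](=C)/[C:5](N)=[N:4]/N>>[H]/N=[CH:3]\[N:4](N)[C:5](N)=[C:7]=C`. The steps classed with this one are steps that start from one molecule, taken from a public data set and computed anew; they share one pattern of bonds with it: a carbon-nitrogen bond forms, a carbon-carbon bond breaks, a carbon-carbon single bond becomes a double bond and a carbon-nitrogen double bond becomes a single bond. The class takes in which changing bonds share an atom and leaves out all else in a structure; in size the members go up to 10 non-hydrogen atoms. In the reactant the atoms C3, C7, C5 and N4 form an open chain. C7 is joined to C3 and to C5 by single bonds and holds its methylene group through a double bond, and C5 is doubly bonded to N4. C3 carries one hydrogen, and N4 is joined to its amino nitrogen by a single bond. C3-N4 forms between the two ends of that chain and C7-C3 breaks. C5-C7 rises to a double bond and C5-N4 drops to a single bond. At the saddle point the reacting atoms C3, C7, C5 and N4 form a ring of four atoms. The product is `[H]/N=[CH:3]\[N:4](N)[C:5](N)=[C:7]=C`: N4 now has single bonds to C3, C5 and its amino nitrogen, and C7 is the centre of an allene, with double bonds to C5 and to the methylene carbon. One level throughout, B3LYP-D3(BJ)/def2-SVP, gas phase, geometries and harmonic frequencies included; in this class one molecule passes through the saddle point; each barrier is taken from the minimum at the reactant end of the path. No vibration is ever at rest; what all of them keep at absolute zero is the zero-point energy, and its change enters the barrier. In electronic energy the barrier is 58.7 kcal/mol, with zero-point energy 56.4 kcal/mol: this step's correction comes to -2.3 kcal/mol. -2.1 kcal/mol is the median correction over 281 of the class's steps, and -3.2 kcal/mol to -1.4 kcal/mol holds four in five of them; the step told here lies inside that range. To estimate a further step of this class, take 2.1 kcal/mol off its electronic barrier and expect to be within 1.1 kcal/mol, as for at least four in five counted steps. On this step the rule predicts 56.6 kcal/mol, the calculation finds 56.4 kcal/mol, 0.2 kcal/mol away, inside the margin.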